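`CO[CH:2]=[C:9]=O.CC(F)=[C:3]=[O:6]`

C2-C3 forms and C9-O6 forms, joining the two reactants at two sites, and in the same step C2-C9 drops to a single bond and C3-O6 drops to a single bond. The labelled reaction is `CO[CH:2]=[C:9]=O.CC(F)=[C:3]=[O:6]>>CO[C@H:2]1[C:9](=O)[O:6]/[C:3]1=C(\C)F`. One reactant, `CO[CH:2]=[C:9]=O`, is methoxyketene. Its cumulated chain runs from C2 through C9 to a terminal oxygen atom, with a double bond on each side of C9. C2 carries a methoxy group and one hydrogen atom, and the methoxy oxygen is attached directly to this reacting carbon. C9 is the central atom of the chain and carries no substituent. The other reactant, `CC(F)=[C:3]=[O:6]`, is fluoro(methyl)ketene. Its chain runs from an unlabelled carbon atom through C3 to O6. That terminal carbon carries a fluorine atom and a methyl group, and both of these groups therefore stand next to C3. C3 is the central atom of this chain, and O6 is its terminal oxygen. Methoxyketene thus reacts at its carbon-carbon double bond, and fluoro(methyl)ketene reacts at its carbon-oxygen double bond.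

The product, `CO[C@H:2]1[C:9](=O)[O:6]/[C:3]1=C(\C)F`, contains a four-membered ring. Taken round the ring, its atoms are C2, C9, O6 and C3. The methoxy group and the hydrogen atom remain on C2, which is drawn as a stereocentre. C9 keeps its oxygen as an exocyclic carbonyl group and is bonded to the ring oxygen O6, giving a cyclic ester. C3 keeps its double bond to the neighbouring carbon atom, which now stands outside the ring as an alkylidene unit. The fluorine atom and the methyl group both remain on that exocyclic carbon, and the structure is drawn with a defined geometry at this double bond.

For this reaction's class there is a card, counted over 44 reactions that we computed ourselves; as drawn, each is a [2+2] cycloaddition of two ketenes to a 4-alkylidene beta-lactone (the diketene type), and each has a path that joins its two ends; all of them pair ketene or a monosubstituted ketene with a disubstituted ketene, and have 8 to 10 non-hydrogen atoms in all. At ωB97M-V/def2-TZVP//B3LYP-D3(BJ)/def2-SVP in the gas phase, all energies are electronic; a barrier counts from the separated molecules. Eight of ten barriers of the card lie between 9.5 kcal/mol and 20.2 kcal/mol; the median is 15.7 kcal/mol. Tried on its own members, each left out in turn, the median of the others misses the calculated barrier by 3.5 kcal/mol on the mean; 43% of these estimates lie within two kcal/mol. Made without this reaction, the estimate is 15.9 kcal/mol. The barrier from the calculation itself is 7.2 kcal/mol. Against the card's middle eight tenths this barrier lies under the span's lower end. The estimate is 8.7 kcal/mol too high; this miss is larger than the card's mean error, 3.5 kcal/mol. At the saddle point, C2-C3: between 1.63 Å and 2.05 Å in eight of ten of the card's reactions, 1.91 Å by the card's estimate, 2.06 Å in the calculation; C9-O6: between 2.18 Å and 2.51 Å in eight of ten of the card's reactions, 2.42 Å by the card's estimate, 2.41 Å in the calculation. The saddle point is early, judged by how far the bond changes have come.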